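You are about to reason as a forecaster did, so begin with what it could see and what it could not. It could see the two drawn structures, the bonds that change, the level and the medium; it could see no number from the calculation. Here is the step as drawn: `CC(C)=C1[CH:1]=[CH:2][CH:3]=[CH:8]1.N#C[C:7]#[C:9]C#N>>CC(C)=C1[C@@H:1]2[CH:2]=[CH:3][C@H:8]1[C:9](C#N)=[C:7]2C#N`.

The step drawn here, read from left to right, is a Diels-Alder reaction with an alkyne as the dienophile.

Partner A is `CC(C)=C1[CH:1]=[CH:2][CH:3]=[CH:8]1`, which bears C1, C2, C3 and C8, and partner B is `N#C[C:7]#[C:9]C#N`, which bears C7 and C9.

Take the drawing apart with me. What is in partner A? A five-membered ring with double bonds at C1-C2 and C3-C8, and its remaining carbon, which stands between C1 and C8, carries an exocyclic double bond to a carbon with two methyl groups. What is in partner B? The triple bond C7-C9, with a cyano group on each of its two carbons. Which bonds must form? C1-C7 and C8-C9, and these tie the alkyne carbons to the two ends of the four-carbon run in the ring. C2-C3 rises to a double bond, C1-C2 and C3-C8 each drop to a single bond, and C7-C9 ends as a double bond. In the product, the carbon with the exocyclic double bond stands as a one-atom bridge between C1 and C8.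

What would somebody make of this with no computer at hand? The forecaster reasoned that the two cyano groups would make partner B strongly electron-poor. It reasoned that the carbon with the two methyl groups would push electron density into the ring of partner A. That pairing should favour the step. The ring should also hold the diene in its reactive geometry and remove a conformational cost. On the other side, the forecaster expected the ring to lose its conjugation with the exocyclic double bond. It also expected a bimolecular step to pay an entropy price in free energy. The forecaster concluded that these would weigh out to a single figure for the barrier in free energy.

And the transition state? The forecaster pictured both partners as symmetric, so it expected the two forming bonds to be essentially equal. It reasoned that the new bonds should still be stretched in a reactive step that releases energy. The forecaster concluded that the transition state should lie before the midpoint of bond formation and should be early.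

Now the calculation. It locates a saddle point with a single imaginary frequency of 383i cm-1. The path has a single stage.

How long are the two new bonds there? The optimised structure has C1-C7 at 2.20 Å at the transition state. The forecast of 2.21 Å for C1-C7 was 0.01 Å too long, which counts as a hit. For the other new bond, the same structure has C8-C9 at 2.20 Å. The forecast of 2.22 Å for C8-C9 was 0.02 Å too long, which counts as a hit. Compare C1-C7 at 1.55 Å at the product end of the path and C8-C9 at 1.55 Å.

How far have the bonds moved at the saddle point? You need a definition for that: by bond order is meant the Wiberg bond order in the IAO basis, by charge the IAO charge, at B3LYP-D3(BJ)/def2-SVP. The bond order of C1-C7 at the transition state, 0.35, and that of C8-C9, 0.35, are about the same. Look into partner A next, where the ring carbons show C2-C3 with a bond order of 1.45 at the transition state, C1-C2 with a bond order of 1.37 and C3-C8 with a bond order of 1.37. In partner B you find C7-C9 with a bond order of 2.10. Along the path C1-C7 and C8-C9 change together, and C8-C9 and C1-C7 are about equally far along at the transition state. On average the two forming bonds stand at 36% of their change in bond order at the transition state. The blind forecast that the transition state would be early holds: this is an early transition state.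

Does charge pass between the partners on the way up? Partner A has given up 0.30 e of charge at the transition state, and partner B has taken up 0.30 e of charge at the transition state. Which frontier pairing lies nearer in energy? The gap from the HOMO of partner B to the LUMO of partner A at B3LYP-D3(BJ)/def2-SVP, 7.4 eV, is larger than the gap from the HOMO of partner A to the LUMO of partner B at B3LYP-D3(BJ)/def2-SVP, 2.4 eV.

Now to the energies: unless the sentence names something else, read every energy as free energy (low modes after Grimme, 1 atm) at ωB97M-V/def2-TZVP on geometries from B3LYP-D3(BJ)/def2-SVP in the gas phase and every barrier as measured from the separated molecules. Start with the step as a whole, which comes to a -21.9 kcal/mol reaction energy in free energy (low modes after Grimme, 1 atm) between the separate, relaxed molecules of the two sides at ωB97M-V/def2-TZVP//B3LYP-D3(BJ)/def2-SVP in the gas phase. What does reaching the saddle point cost each partner? The electronic distortion energy of partner A at B3LYP-D3(BJ)/def2-SVP in the gas phase, 15.4 kcal/mol, is smaller than that of partner B, 18.9 kcal/mol. The 15.4 kcal/mol of electronic energy to distort partner A, the 18.9 kcal/mol of electronic energy to distort partner B and the electronic interaction energy of -26.2 kcal/mol between them add up to the barrier of 8.1 kcal/mol in electronic energy above the separated molecules at B3LYP-D3(BJ)/def2-SVP in the gas phase. Then comes the height in free energy, where the step faces a barrier of 23.2 kcal/mol in free energy (low modes after Grimme, 1 atm) above the separated molecules at ωB97M-V/def2-TZVP//B3LYP-D3(BJ)/def2-SVP in the gas phase. The blind forecast of 20.0 kcal/mol for the barrier in free energy (low modes after Grimme, 1 atm) above the separated molecules at ωB97M-V/def2-TZVP//B3LYP-D3(BJ)/def2-SVP in the gas phase was 3.2 kcal/mol too low.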